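Student: How high is the barrier when these two molecules combine, and what does the transition state look like?

Let us begin with what the forecaster could see, and what not. It had the two drawn molecules, the product, the bonds that change, and the method that was going to be used. It had no energy, no length and no bond order from the calculation. Here are the molecules: partner A is `N[C:1]1([OH:4])[CH:2]=N1`, which bears C1, C2, O4 and H4, and partner B is `C[CH:9]=[O:7]`, which bears O7 and C9. The whole step, with labels, is `C[CH:9]=[O:7].N[C:1]1([OH:4])N=[CH:2]1>>C[CH:9]([OH:7])/[CH:2]=N\[C:1](N)=[O:4]`. In the drawn structures C1 and C2 sit in a ring of three atoms with a nitrogen, and C1 also carries an amino group and the hydroxyl group made of O4 and H4. On the way to the product C9-C2 forms and O7-H4 forms, while C1-C2 breaks and O4-H4 breaks. The product is an open chain in which C1 and O4 are drawn as a carbonyl group and C9 carries the new hydroxyl group.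

Now the reasoning from the structures alone. The forecaster reasoned that opening the small ring and making a strong carbonyl group at C1 would release a lot of energy. It reasoned that such a driving force should pull the transition state toward the reactant side. The forecaster therefore expected C9-C2 to be still long there, and it expected H4 to have only partly left O4. The forecaster thought that the amino group on C1 would help the opening along. Yet it argued that C1-C2 would have to stretch appreciably before C2 could attack C9, so the barrier should come out as neither very small nor very large.

Then the computed structure. At the saddle point the reacting atoms form a ring of six atoms, and the path has a single stage. The new carbon-carbon contact comes out as C9-C2 measuring 2.38 Å at the transition state, against C9-C2 measuring 1.52 Å at the product end of the path. The blind forecast of 2.15 Å for C9-C2 at the transition state was 0.23 Å too short. For the hydrogen that changes hands, the optimised geometry has O7-H4 measuring 1.53 Å and O4-H4 measuring 1.03 Å. On the distance to the receiving oxygen, the forecast of 1.45 Å for O7-H4 was 0.08 Å too short, which counts as a hit. The ring bond stands at C1-C2 measuring 1.77 Å, having started from C1-C2 measuring 1.44 Å at the reactant end of the path.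

How far has each bond come? A word on terms is needed: by bond order is meant the Wiberg bond order in the IAO basis, by charge the IAO charge, at B3LYP-D3(BJ)/def2-SVP. On that scale C1-C2 has covered 54% of the way to its product bond order at the transition state, whereas C9-C2 has covered 26% of the way to its product bond order. The two bonds to hydrogen can be put beside them: O7-H4 has covered 25% of the way to its product bond order, and O4-H4 has covered 23% of the way to its product bond order. Over the whole set, the four forming and breaking bonds have made 32% of their change in bond order on average. As to where the saddle point lies on the path, the blind forecast that the transition state would be early holds: this is an early transition state.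

Charge also moves between the molecules: partner A has given up 0.15 e of charge at the transition state.

That leaves the height of the climb. The convention for it: what follows is electronic energy at ωB97M-V/def2-TZVP on geometries from B3LYP-D3(BJ)/def2-SVP in the gas phase wherever nothing else is named, with each barrier counted from the separated molecules. The geometry method itself yields a barrier in electronic energy above the separated molecules at B3LYP-D3(BJ)/def2-SVP in the gas phase that comes to 8.1 kcal/mol. A second functional on the same structures leads to a barrier in electronic energy above the separated molecules at M06-2X/def2-TZVP//B3LYP-D3(BJ)/def2-SVP in the gas phase that comes to 17.1 kcal/mol. The reference value of this answer is a barrier in electronic energy above the separated molecules at ωB97M-V/def2-TZVP//B3LYP-D3(BJ)/def2-SVP in the gas phase that comes to 16.5 kcal/mol. The blind forecast of 27.0 kcal/mol for the barrier in electronic energy above the separated molecules at ωB97M-V/def2-TZVP//B3LYP-D3(BJ)/def2-SVP in the gas phase was 10.5 kcal/mol too high.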